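What sits on the reacting atoms? Each member joins a ketene to the aldehyde `C[Si](C)(C)OC[CH:7]=[O:5]`; the ketene of the methyl member is `C[CH:6]=[C:3]=O`. C6, the terminal ketene carbon, carries one hydrogen and the group that varies. C3, its neighbour, carries only the carbonyl oxygen. C7, the aldehyde carbon, carries one hydrogen and a methylene group, and that methylene bears the trimethylsilyloxy group. O5 is the aldehyde oxygen and carries nothing further.

Which bonds have to change? The methyl member serves as the drawing: `C[CH:6]=[C:3]=O.C[Si](C)(C)OC[CH:7]=[O:5]>>C[Si](C)(C)OC[C@@H:7]1[C@@H:6](C)[C:3](=O)[O:5]1`. C6-C7 forms and C3-O5 forms, while C6-C3 drops to a single bond and C7-O5 drops to a single bond. Every product is a ring of four atoms, three carbons and one oxygen.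

What differs, then? Only the group on C6: methyl in `C[CH:6]=[C:3]=O`, chloro in `O=[C:3]=[CH:6]Cl`, bromo in `O=[C:3]=[CH:6]Br`, fluoro in `O=[C:3]=[CH:6]F`. As drawn, the members fall into two sets: in the chloro, bromo and fluoro members a halogen atom is bonded directly to C6, and in the methyl member a carbon is. In each case the group stands on an atom of a forming bond, and the aldehyde is identical in all four.

What could be said of the barriers from these drawings alone? The forecaster reasoned that the group on C6 would control the barrier in two ways: by how electron-poor it made the ketene, and by how well it stabilized negative character on C6. The forecaster expected methyl to do the opposite of both and to give the highest barrier. All three halogens should withdraw electron density and bring the barrier down relative to methyl. The forecaster argued that fluorine would donate its lone pairs back into the ketene and would stabilize a carbanion-like centre poorly. Chlorine and bromine should spread the charge on C6 well and donate back less. Bromine should help the transition state slightly better than chlorine. The forecaster judged that the barriers would rise from bromo through chloro and fluoro to methyl.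

How high are the barriers? The level is ωB97M-V/def2-TZVP//B3LYP-D3(BJ)/def2-SVP in the gas phase and the energies are given in electronic energy, unless something else is named; a barrier is counted from the separated molecules. On the ordering of the four barriers, the blind forecast that the barriers would rise in the order the bromo member, the chloro member, the fluoro member and the methyl member does not hold: in rising order of the barrier in electronic energy above the separated molecules at ωB97M-V/def2-TZVP//B3LYP-D3(BJ)/def2-SVP in the gas phase: the fluoro member, 9.6 kcal/mol; the chloro member, 14.6 kcal/mol; the bromo member, 15.8 kcal/mol; the methyl member, 19.9 kcal/mol. The members span a range of 10.3 kcal/mol between the lowest and the highest value of the barrier in electronic energy above the separated molecules at ωB97M-V/def2-TZVP//B3LYP-D3(BJ)/def2-SVP in the gas phase in the series.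

What else changes from member to member? The first quantity to test is the reaction energy. For the ring closure, in rising order of the reaction energy in electronic energy between the separate, relaxed molecules of the two sides at ωB97M-V/def2-TZVP//B3LYP-D3(BJ)/def2-SVP in the gas phase: the fluoro member, -47.8 kcal/mol; the chloro member, -41.0 kcal/mol; the bromo member, -39.6 kcal/mol; the methyl member, -37.3 kcal/mol. Does the reaction energy go along with the barrier here?

Among the four members, the reaction energy between the separate, relaxed molecules of the two sides rises with the barrier in electronic energy above the separated molecules at ωB97M-V/def2-TZVP//B3LYP-D3(BJ)/def2-SVP in the gas phase.

Now the distances at the transition state. For the bond joining the two carbons, in rising order of the length of C6-C7 at the transition state: the bromo member, 2.19 Å, and the methyl member, 2.19 Å, about the same; the chloro member, 2.23 Å; the fluoro member, 2.30 Å. Does the C6-C7 distance go along with the barrier?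

Among the four members, in every pair that differs in both, the lower barrier in electronic energy above the separated molecules at ωB97M-V/def2-TZVP//B3LYP-D3(BJ)/def2-SVP in the gas phase goes with the longer C6-C7 distance at the transition state; in one further pair the barrier differs though that distance does not.

The other new bond, C3-O5, still has to be checked. The optimised structures show a C3-O5 distance of 1.87 Å at the transition state of the chloro member and a C3-O5 distance of 1.90 Å at the transition state of the methyl member. The remaining two members have a C3-O5 distance of 1.90 Å at the transition state of the bromo member and a C3-O5 distance of 1.90 Å at the transition state of the fluoro member.

Lengths alone leave one thing open: how far has each new bond come? By bond order is meant the Wiberg bond order in the IAO basis, by charge the IAO charge, at B3LYP-D3(BJ)/def2-SVP. At the transition state of the fluoro member, C3-O5 and C6-C7 are about equally far along, and at the transition state of the methyl member, C6-C7 and C3-O5 are about equally far along. Likewise, at the transition state of the chloro member, C3-O5 and C6-C7 are about equally far along, and C6-C7 and C3-O5 are about equally far along at the transition state of the bromo member. And where on the path does the saddle point lie? The transition state is early in all four members.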